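I start with the drawing. I write the step down: `C[C:6](C)(c1ccco1)[C:5](=[O:2])[N-:1][Br:3]>>C[C:6](C)(c1ccco1)[N:1]=[C:5]=[O:2].[Br-:3]`. On the left, C5 is a carbonyl carbon, double-bonded to O2. N1 stands next to C5, bears the formal negative charge and carries Br3. On the other side of C5 stands C6, which holds two methyl groups and a furan ring. On the right, N1 is bonded to C6 and double-bonded to C5, and C5 keeps its double bond to O2. Br3 stands alone as an anion.

As drawn, from left to right, this step is a Hofmann rearrangement of an N-haloamide anion to an isocyanate and a halide ion.

I read the changes off the two sides. C6-N1 forms. C6-C5 breaks. N1-Br3 breaks in the same step. C5-N1 rises to a double bond.

Now the open questions. How high is the saddle point between these two ends? From which starting point do I count it? Does the number stay put when I change the level on the same geometries? What does the medium do to it? Where does the path end?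

I fix the convention before I quote anything: energies are given in electronic energy at ωB97M-V/def2-TZVP//B3LYP-D3(BJ)/ma-def2-SVP (with p functions on hydrogen) in a conductor-like polarizable continuum model of water and a barrier is counted from the reactant at its lowest located minimum, unless something else is named; the geometries were optimised in that medium too.

I take the height of the saddle point now. The calculation gives a barrier of 19.6 kcal/mol in electronic energy above the reactant at its lowest located minimum at ωB97M-V/def2-TZVP//B3LYP-D3(BJ)/ma-def2-SVP (with p functions on hydrogen) in a conductor-like polarizable continuum model of water.

Next I move the starting point. The minimum at the reactant end of the path is a zero of its own. Counted from there, the saddle point stands at a barrier of 19.6 kcal/mol in electronic energy above the minimum at the reactant end of the path at ωB97M-V/def2-TZVP//B3LYP-D3(BJ)/ma-def2-SVP (with p functions on hydrogen) in a conductor-like polarizable continuum model of water.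

Now I turn to the level and leave the structures alone. Keeping the structures of the saddle point and of the minima on both sides as B3LYP-D3(BJ)/ma-def2-SVP (with p functions on hydrogen) gave them, the barrier in electronic energy above the reactant at its lowest located minimum in a conductor-like polarizable continuum model of water is 11.6 kcal/mol at B3LYP-D3(BJ)/ma-def2-SVP (with p functions on hydrogen), 18.2 kcal/mol at M06-2X/def2-TZVP, 15.1 kcal/mol at PBE0-D3(BJ)/def2-TZVP and 19.6 kcal/mol at ωB97M-V/def2-TZVP.

The medium comes last. I take three media in turn, each at one level.

The barrier, counted from the reactant at its lowest located minimum, falls by 2.4 kcal/mol on the way from the gas phase into a conductor-like polarizable continuum model of dichloromethane, at B3LYP-D3(BJ)/ma-def2-SVP (with p functions on hydrogen), both on the geometries optimised in a conductor-like polarizable continuum model of water, in electronic energy.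

For the second medium, the barrier, counted from the reactant at its lowest located minimum, falls by 3.0 kcal/mol on the way from the gas phase into a conductor-like polarizable continuum model of acetonitrile, at B3LYP-D3(BJ)/ma-def2-SVP (with p functions on hydrogen), both on the geometries optimised in a conductor-like polarizable continuum model of water, in electronic energy.

For the third, the barrier, counted from the reactant at its lowest located minimum, falls by 3.1 kcal/mol on the way from the gas phase into a conductor-like polarizable continuum model of water, at B3LYP-D3(BJ)/ma-def2-SVP (with p functions on hydrogen), both on the geometries optimised in a conductor-like polarizable continuum model of water, in electronic energy.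

That leaves the end of the path, and I commit to it in two lines.

The step has a reaction energy of -45.7 kcal/mol in electronic energy between the minima at the two ends of the path at B3LYP-D3(BJ)/ma-def2-SVP (with p functions on hydrogen) in a conductor-like polarizable continuum model of water.

The path shows a reaction energy of -43.7 kcal/mol in electronic energy between the minima at the two ends of the path at ωB97M-V/def2-TZVP//B3LYP-D3(BJ)/ma-def2-SVP (with p functions on hydrogen) in a conductor-like polarizable continuum model of water.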